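`C[c:1]1[n:2][n:10][cH:7][n:3][n:5]1.CCC[CH:4]=[CH2:9]`

A methyl group sits on C1 of the ring `C[c:1]1[n:2][n:10][cH:7][n:3][n:5]1`, and a hydrogen sits on C7. The ring has six members, four of them nitrogen: N2 and N5 flank C1, N10 and N3 flank C7, so two nitrogens stand on each path between the two carbons. In the alkene `CCC[CH:4]=[CH2:9]`, a propyl group sits on C4, and C9 is the methylene end.

What does the reaction make of these two molecules? As drawn, it is `C[c:1]1[n:2][n:10][cH:7][n:3][n:5]1.CCC[CH:4]=[CH2:9]>>CCC[C@@H:4]1[C@:1]2(C)[N:2]=[N:10][C@@H:7]([N:3]=[N:5]2)[CH2:9]1`.

Which bonds form? Two bonds form, C1-C4 and C7-C9, and each joins a ring carbon to an alkene carbon. The methyl-bearing C1 takes the propyl-bearing C4, and the hydrogen-bearing C7 takes the methylene end C9.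

What happens to the bonds already present? C4-C9 drops to a single bond. In the ring, C1-N2, C1-N5, N3-C7 and N10-C7 each drop to a single bond, and N2-N10 and N5-N3 each rise to a double bond. Nothing is lost from either molecule as drawn.

What shape does the product take? In `CCC[C@H:4]1[CH2:9][C@H:7]2[N:10]=[N:2][C@:1]1(C)[N:5]=[N:3]2`, C1 and C7 are bridgeheads linked by three bridges of two atoms each: N2 and N10, N5 and N3, C4 and C9. Any two of these bridges close a six-membered ring. C1 now carries the methyl group, two nitrogens and C4. Three stereocentres are drawn, at C1, C4 and C7.

How high is the barrier to this step?

Energies are electronic, at B3LYP-D3(BJ)/def2-SVP; the barrier is counted from the complex of the two partners; each number in a solvent rests on single points at the gas-phase geometries and is set against the gas phase; 0.5 kcal/mol or less counts as about the same. For this step the calculation finds a barrier of 15.5 kcal/mol in the gas phase. Acetonitrile lowers the barrier by 1.9 kcal/mol in the conductor-like model and lowers it by 0.9 kcal/mol in SMD. Toluene lowers the barrier by 1.0 kcal/mol in the conductor-like model and raises it by 0.6 kcal/mol in SMD. Acetonitrile leaves the barrier 0.9 kcal/mol below where toluene leaves it, both in the conductor-like model.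

The charges are IAO charges. The labelled atoms are the two ring carbons C1 and C7, the four ring nitrogens N2, N10, N3 and N5, and the two alkene carbons C4 and C9; at them C1-C4 and C7-C9 form, C4-C9, C1-N2, C1-N5, N3-C7 and N10-C7 each drop to a single bond, and N5-N3 and N2-N10 each rise to a double bond. Signs aside, the labelled atoms bear about as much charge at the transition state as at the reactant end of the path. Of every 100 steps computed alike whose labelled atoms bear about as much charge, signs aside, at the transition state, acetonitrile in the conductor-like model lowers the barrier in 54, leaves it about the same in 33 and raises it in 13: this step is one of the 54 with the lower barrier; in SMD acetonitrile lowers this step's barrier.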